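The bonds to make and break in `C[C@@:9]1([CH:8]=O)[CH:6]=[CH:4][CH:1]=[C:7]1Br>>C[C:9]1=[C:7](Br)[CH:1]=[CH:4][C@H:6]1[CH:8]=O`: C8-C6 forms, C8-C9 breaks. The formyl carbon C8 starts on C9, which also carries the methyl group, and ends on C6, the ring neighbour of C9. Both sides have a five-membered carbon ring, C9, C6, C4, C1 and C7, with the bromine on C7 throughout. Read round the ring, the double bonds have to shift as well: C9-C7 rises to a double bond, C4-C1 rises to a double bond, C6-C4 drops to a single bond, C1-C7 drops to a single bond. On the right, C6 carries its hydrogen and the formyl group, and C9 carries the methyl group. The step drawn here, read from left to right, is a [1,5]-sigmatropic shift of an acyl group around a cyclopentadiene ring.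

What I want from these notes: how high is the barrier for carrying C8 across from C9 to C6, and how far does that number differ from level to level? How far does the reaction energy differ? The saddle point and the minima on both sides were optimised at B3LYP-D3(BJ)/def2-SVP; every other level below is a single point on those geometries. The setting, unless another is named: electronic energy, B3LYP-D3(BJ)/def2-SVP, the gas phase, with a barrier measured from the reactant at its lowest located minimum.

Shifts come ahead of the values. Start with the level that keeps the functional and swaps the basis set: in electronic energy in the gas phase, the change from B3LYP-D3(BJ)/def2-SVP to B3LYP-D3(BJ)/6-31G(d)//B3LYP-D3(BJ)/def2-SVP moves the barrier, counted from the reactant at its lowest located minimum, by 0.3 kcal/mol: the two values count as about the same. Next, a level that differs in functional and basis set both: in electronic energy in the gas phase, the change from B3LYP-D3(BJ)/def2-SVP to M06-2X/def2-TZVP//B3LYP-D3(BJ)/def2-SVP moves the barrier, counted from the reactant at its lowest located minimum, by 0.8 kcal/mol: the two values count as about the same. Another level of that kind: in electronic energy in the gas phase, the change from B3LYP-D3(BJ)/def2-SVP to PBE0-D3(BJ)/def2-TZVP//B3LYP-D3(BJ)/def2-SVP lowers the barrier, counted from the reactant at its lowest located minimum, by 3.2 kcal/mol. Then a level that keeps the basis set and swaps the functional: in electronic energy in the gas phase, the change from B3LYP-D3(BJ)/def2-SVP to ωB97X-D/def2-SVP//B3LYP-D3(BJ)/def2-SVP moves the barrier, counted from the reactant at its lowest located minimum, by 0.8 kcal/mol: the two values count as about the same. Last, that functional with a new basis set: in electronic energy in the gas phase, the change from B3LYP-D3(BJ)/def2-SVP to ωB97X-D/def2-TZVP//B3LYP-D3(BJ)/def2-SVP moves the barrier, counted from the reactant at its lowest located minimum, by 0.2 kcal/mol: the two values count as about the same. Now the values themselves, with the geometry's own level in front: the barrier in electronic energy above the reactant at its lowest located minimum in the gas phase, always with the saddle point and the minima on both sides as optimised at B3LYP-D3(BJ)/def2-SVP, comes to 13.9 kcal/mol at B3LYP-D3(BJ)/def2-SVP, 13.6 kcal/mol at B3LYP-D3(BJ)/6-31G(d), 13.1 kcal/mol at M06-2X/def2-TZVP, 10.7 kcal/mol at PBE0-D3(BJ)/def2-TZVP, 14.7 kcal/mol at ωB97X-D/def2-SVP and 14.1 kcal/mol at ωB97X-D/def2-TZVP.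

Now the reaction energies, in the order of levels used above. Read from left to right, the step has a reaction energy of -1.4 kcal/mol between the reactant and the product, each at its lowest located minimum, in electronic energy at B3LYP-D3(BJ)/def2-SVP in the gas phase. Swapping the basis set alone brings a reaction energy of -2.0 kcal/mol between the reactant and the product, each at its lowest located minimum, in electronic energy at B3LYP-D3(BJ)/6-31G(d)//B3LYP-D3(BJ)/def2-SVP in the gas phase. The next single point gives a reaction energy of -1.6 kcal/mol between the reactant and the product, each at its lowest located minimum, in electronic energy at M06-2X/def2-TZVP//B3LYP-D3(BJ)/def2-SVP in the gas phase. Then comes a reaction energy of -2.5 kcal/mol between the reactant and the product, each at its lowest located minimum, in electronic energy at PBE0-D3(BJ)/def2-TZVP//B3LYP-D3(BJ)/def2-SVP in the gas phase. Next stands a reaction energy of -1.6 kcal/mol between the reactant and the product, each at its lowest located minimum, in electronic energy at ωB97X-D/def2-SVP//B3LYP-D3(BJ)/def2-SVP in the gas phase. The series closes with a reaction energy of -2.4 kcal/mol between the reactant and the product, each at its lowest located minimum, in electronic energy at ωB97X-D/def2-TZVP//B3LYP-D3(BJ)/def2-SVP in the gas phase.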